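Seeing `CC(=O)[N-:5][N+:9](C)=[CH2:7].c1cc(C[C:8]#[CH:2])co1>>CC(=O)[N:5]1[N:9](C)[CH2:7][CH:2]=[C:8]1Cc1ccoc1`, the forecaster thought first of how the two outer atoms of the dipole would pair with the two alkyne carbons. The step drawn here, read from left to right, is a 1,3-dipolar cycloaddition of an azomethine imine to an alkyne. Partner A is `[CH2:7]=[N+:9](C)[N-:5]C(C)=O`, which bears N5, C7 and N9, and partner B is `[CH:2]#[C:8]Cc1ccoc1`, which bears C2 and C8.

The drawing can be read in plain terms. Partner A is a chain of three atoms, C7, N9 and N5. N9 bears a methyl group and a formal positive charge, N5 bears an acetyl group and a formal negative charge, and C7 is a methylene end. Partner B ends in C2, which carries hydrogen, and in C8, which carries a methylene link to a furan ring. C7-C2 forms, and N5-C8 forms. The product holds a five-membered ring. In that ring C7-N9 drops to a single bond, and C2-C8 stands as a double bond where partner B has a triple one.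

The forecaster reasoned that the acetyl group would draw charge away from N5 and make it a weaker nucleophilic end. It reasoned that C7, attached to the positive N9, would be the electrophilic end. The forecaster expected the exposed terminal carbon C2 to pair with C7. It concluded that the carbon-carbon bond should be the shorter of the two forming bonds at the saddle point. The forecaster thought terminal alkynes poor partners for this kind of addition. It argued that the stabilized dipole would need noticeable distortion to bend toward the ring, and it expected that cost to show in the barrier. The forecaster pictured both bonds still long and the alkyne only slightly bent at the saddle point, and it judged that position to be central.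

What has to be known to test all this? Energies need a stated convention before anything else. The level is ωB97M-V/def2-TZVP//B3LYP-D3(BJ)/def2-SVP in the gas phase, the energies are given in electronic energy and a barrier is counted from the separated molecules, unless something else is named. The next thing to ask is whether one saddle point connects the two sides. The optimised structure has a single imaginary frequency of 360i cm-1, and the path has a single stage.

Which frontier orbitals of the partners face each other most closely? Partner A has the HOMO of partner A at -6.0 eV at B3LYP-D3(BJ)/def2-SVP and the LUMO of partner A at -1.7 eV at B3LYP-D3(BJ)/def2-SVP. Partner B has the HOMO of partner B at -6.3 eV at B3LYP-D3(BJ)/def2-SVP and the LUMO of partner B at 0.2 eV at B3LYP-D3(BJ)/def2-SVP. The gap from the HOMO of partner A to the LUMO of partner B at B3LYP-D3(BJ)/def2-SVP, 6.2 eV, is larger than the gap from the HOMO of partner B to the LUMO of partner A at B3LYP-D3(BJ)/def2-SVP, 4.6 eV.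

What does it cost to bend the partners into their saddle-point shapes, and what do they give back once they meet? The 12.7 kcal/mol of electronic energy to distort partner A, the 9.7 kcal/mol of electronic energy to distort partner B and the electronic interaction energy of -15.7 kcal/mol between them add up to the barrier of 6.7 kcal/mol in electronic energy above the separated molecules at B3LYP-D3(BJ)/def2-SVP in the gas phase.

One more barrier remains to be placed. The climb comes out as a 12.5 kcal/mol barrier above the separated molecules, in electronic energy at ωB97M-V/def2-TZVP//B3LYP-D3(BJ)/def2-SVP in the gas phase. The blind forecast of 17.0 kcal/mol for the barrier in electronic energy above the separated molecules at ωB97M-V/def2-TZVP//B3LYP-D3(BJ)/def2-SVP in the gas phase came out 4.5 kcal/mol too high.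

And where does the step end? The calculation closes the path with a -65.8 kcal/mol reaction energy between the separate, relaxed molecules of the two sides, in electronic energy at ωB97M-V/def2-TZVP//B3LYP-D3(BJ)/def2-SVP in the gas phase.

Now the geometry, bond by bond. The saddle point has C7-C2 measuring 2.15 Å at the transition state. The forecast of 2.20 Å for C7-C2 came out 0.05 Å too long, which counts as a hit. The second forming bond comes next, with N5-C8 measuring 2.44 Å. The forecast of 2.45 Å for N5-C8 came out 0.01 Å too long, which counts as a hit. A scale for these distances lies in the finished ring, which has C7-C2 measuring 1.51 Å at the product end of the path and N5-C8 measuring 1.42 Å.

Distances alone leave open how much bonding is present, and that calls for a definition. The bond orders are of Wiberg's kind, in the IAO basis and the charges are IAO charges, at B3LYP-D3(BJ)/def2-SVP. The computed structure has C7-C2 with a bond order of 0.34 at the transition state and N5-C8 with a bond order of 0.21. Beside them stand C7-N9 with a bond order of 1.43 and C2-C8 with a bond order of 2.53.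

What does the motion across the saddle point do? Of the stretching of the two forming bonds in the imaginary mode, C7-C2 makes up 79%. As for the sequence, along the path C7-C2 changes before N5-C8. The pair of forming bonds has a synchronicity of 0.74 at the transition state.

The last question is how far along the path the saddle point stands. C7-C2 has made 33% of its change in bond order at the transition state, and N5-C8 has made 20% of its change in bond order. The two forming bonds have made 26% of their change in bond order on average. The blind forecast that the transition state would be central does not hold: the saddle point is early.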